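I start with the bonds in `C/[N:3]=[CH:7]/[N-:4][N+:1]#[C:5]c1ccc(C(F)(F)F)cc1>>C[n:3]1[cH:7][n:4][n:1][c:5]1-c1ccc(C(F)(F)F)cc1`. C5-N3 has to form. It is the one new bond in the drawing, and the drawing shows none breaking. On the left, an open chain runs from N3 through C7, N4 and N1 to C5. N3 carries the methyl group. C5 carries the benzene ring with its trifluoromethyl group. N1 bears the positive formal charge and N4 the negative one. C5-N1 is drawn as a triple bond, C7-N3 as a double bond and N4-C7 as a single bond. C5 joins N3, so a ring of five atoms closes.

The step drawn here, read from left to right, is a ring closure of an N-imidoyl nitrile imine to a 4H-1,2,4-triazole.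

Now my questions. How high is the barrier of this step? What becomes of that number when I change the kind of energy? What becomes of it when I change the level on the same structures? And what happens when a continuum solvent enters?

I fix my terms before I quote anything: unless the sentence names something else, read every energy as electronic energy at ωB97M-V/def2-TZVP on geometries from B3LYP-D3(BJ)/def2-SVP in the gas phase and every barrier as measured from the minimum at the reactant end of the path. My starting number is a barrier of 4.7 kcal/mol at ωB97M-V/def2-TZVP//B3LYP-D3(BJ)/def2-SVP in the gas phase, in electronic energy, above the minimum at the reactant end of the path.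

I take the kinds of energy in turn. Zero-point energy is the vibrational energy a molecule keeps even in its lowest state. Counting it, I get a barrier of 4.3 kcal/mol at ωB97M-V/def2-TZVP//B3LYP-D3(BJ)/def2-SVP in the gas phase, in electronic energy with zero-point energy, above the minimum at the reactant end of the path. Enthalpy comes next, with a barrier of 3.7 kcal/mol at ωB97M-V/def2-TZVP//B3LYP-D3(BJ)/def2-SVP in the gas phase, in enthalpy, above the minimum at the reactant end of the path. Free energy brings a barrier of 5.0 kcal/mol at ωB97M-V/def2-TZVP//B3LYP-D3(BJ)/def2-SVP in the gas phase, in free energy (harmonic, 1 atm), above the minimum at the reactant end of the path. Treating the low modes separately, I reach a barrier of 4.8 kcal/mol at ωB97M-V/def2-TZVP//B3LYP-D3(BJ)/def2-SVP in the gas phase, in free energy (low modes after Grimme, 1 atm), above the minimum at the reactant end of the path. I then switch the standard state and note a barrier of 4.8 kcal/mol at ωB97M-V/def2-TZVP//B3LYP-D3(BJ)/def2-SVP in the gas phase, in free energy (low modes after Grimme, 1 M), above the minimum at the reactant end of the path.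

Now I hold the structures still and swap the method. Level after level on the same structures (the saddle point and the minima on both sides, from B3LYP-D3(BJ)/def2-SVP), the barrier in electronic energy above the minimum at the reactant end of the path in the gas phase reads 5.9 kcal/mol at B3LYP-D3(BJ)/def2-SVP, 6.2 kcal/mol at M06-2X/6-31G(d), 5.8 kcal/mol at ωB97X-D/def2-SVP, 6.0 kcal/mol at ωB97X-D/def2-TZVP and 4.7 kcal/mol at ωB97M-V/def2-TZVP.

Solvent comes last. I take the continuum models one at a time. The barrier, counted from the minimum at the reactant end of the path, moves by 0.3 kcal/mol on the way from the gas phase into the SMD (solvation model based on density) continuum model of toluene, at B3LYP-D3(BJ)/def2-SVP, in electronic energy: the two values count as about the same. The barrier, counted from the minimum at the reactant end of the path, moves by 0.4 kcal/mol on the way from the gas phase into the SMD (solvation model based on density) continuum model of acetonitrile, at B3LYP-D3(BJ)/def2-SVP, in electronic energy: the two values count as about the same.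

Where does the step lead? The step has a reaction energy of -61.3 kcal/mol at ωB97M-V/def2-TZVP//B3LYP-D3(BJ)/def2-SVP in the gas phase, in electronic energy, between the minima at the two ends of the path.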